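Let us start with what is on the board. On the left stands `O=[C:1]=[CH:8]F`: the central carbon C1 carries the oxygen, and its neighbour C8 carries a fluorine and one hydrogen. On the right stands `[O:4]=[CH:3]C1CCC1`: the carbonyl carbon C3 carries a cyclobutyl ring and one hydrogen, and its double bond goes to O4. With its labels, the whole step on the board is `O=[C:1]=[CH:8]F.C1CC([CH:3]=[O:4])C1>>O=[C:1]1[C@H:8](F)[C@H:3](C2CCC2)[O:4]1`. Two bonds form, C8-C3 and C1-O4. C8-C1 drops to a single bond. C3-O4 drops to a single bond as well. The product is a four-membered lactone ring, with the fluorine and the cyclobutyl ring on neighbouring ring carbons.

What would one make of this with only the structures in hand? The forecaster reasoned that the central carbon C1 would be the electrophilic site and that the fluorine on C8 would make it still more electrophilic. The aldehyde oxygen O4 should be the nucleophile, with its lone pairs reaching for C1. The forecaster concluded that C1-O4 should change before C8-C3. It expected C8-C3 to wait until negative charge had built up at C8. Two bonds developing so unevenly should give a central transition state. The path should run in two stages, the carbon-oxygen bond first and the ring closure at carbon after it. The forecaster thought that the reaction would not be easy, and it reasoned that the fluorine should keep the barrier within reach.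

Now we can walk the path itself. The level is B3LYP-D3(BJ)/def2-SVP in the gas phase and the energies are given in electronic energy, unless something else is named; a barrier is counted from the complex of the two partners. The bond orders are of Wiberg's kind, in the IAO basis.

Where along the path does the transition state lie? The transition state comes at 45% of the stretch of the path in which the bonds change. The things to look at in the molecule there are the two new contacts, C8-C3 and C1-O4. 45% into the stretch of the path in which the bonds change, the electronic energy at B3LYP-D3(BJ)/def2-SVP in the gas phase stands at 18.1 kcal/mol above the complex of the two partners; C8-C3 is 2.48 Å long (bond order 0.30), C1-O4 is 1.55 Å long (0.66). This point is the top of the climb. For the step we get an 18.1 kcal/mol barrier in electronic energy above the complex of the two partners at B3LYP-D3(BJ)/def2-SVP in the gas phase, and right beside it stands a 21.1 kcal/mol barrier in electronic energy above the complex of the two partners at ωB97M-V/def2-TZVP//B3LYP-D3(BJ)/def2-SVP in the gas phase. Concerning the height, the blind forecast of 27.0 kcal/mol for the barrier in electronic energy above the complex of the two partners at B3LYP-D3(BJ)/def2-SVP in the gas phase lies 8.9 kcal/mol over the calculated value. The blind forecast that the transition state would be central holds: judged by how far the bond changes have come, the transition state is central.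

Now we set the two bonds against each other. C1-O4 is further along than C8-C3 at the transition state. Do they change together or one after the other? We take each bond in turn. C1-O4 reaches half of its change at 37% of the stretch of the path in which the bonds change. C8-C3 reaches half of its change at 58% of that stretch. As for the sequence, the blind forecast that C1-O4 would change before C8-C3 along the path holds: along the path C1-O4 changes before C8-C3. And the shape of the path? The forecast that the path would run in two stages does not hold: along the path the bonds change in one stage.

Then we go on toward the product end of the stretch. Our eyes stay on the same two contacts. 100% into the stretch of the path in which the bonds change, the electronic energy at B3LYP-D3(BJ)/def2-SVP in the gas phase stands at 19.0 kcal/mol below the complex of the two partners; C8-C3 is 1.63 Å long (bond order 0.92), C1-O4 is 1.38 Å long (1.00).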